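What can be read off the drawing before any number is asked for? The reactant `[H]/[N:1]=[CH:3]/[C:2]1(N)C[N:4]1[OH:9]` holds a three-membered ring made of C2, a methylene carbon and N4. C2 bears an amino group and the imine arm, in which C3 is doubly bonded to N1. N4 bears the hydroxyl group, O9 with H9 on it. The product `N/[C:2](C[N:4]=[O:9])=[CH:3]/[NH2:1]` is an open chain. The ring bond C2-N4 breaks. The bond O9-H9 breaks as well, and N1-H9 forms. As drawn, N4-O9 rises to a double bond, C2-C3 rises to a double bond, and N1-C3 drops to a single bond. The reacting atoms make a ring of six at the transition state.

What would one say from the structures alone? The forecaster reasoned that opening the small ring and making a conjugated alkene and a nitroso group would release energy. It reasoned that such a step should have an early transition state. The forecaster thought that the heavy atoms and the hydrogen respond to different forces, so it expected a path in two stages. In the forecaster's view the oxygen would let go of H9 before the imine nitrogen takes it up. The forecaster argued that ring opening should ease the climb, yet it still expected a barrier of ordinary retro-ene kind.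

A sceptic needs conventions before any figure. On the energies, what follows is electronic energy at B3LYP-D3(BJ)/def2-SVP in the gas phase wherever nothing else is named, with each barrier counted from the minimum at the reactant end of the path. On the bonds, by bond order is meant the Wiberg bond order in the IAO basis.

Where do the three bonds stand near the start of the stretch? There the thing to look at is the distance from H9 to each of its two partners, and the ring bond beside them: at 3% of the stretch of the path in which the bonds change the electronic energy at B3LYP-D3(BJ)/def2-SVP in the gas phase is 1.4 kcal/mol above the minimum at the reactant end of the path, with N1-H9 at 1.71 Å (bond order 0.14), O9-H9 at 0.99 Å (0.73), C2-N4 at 1.60 Å (0.78).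

How high is the top? The path passes over a 6.4 kcal/mol barrier in electronic energy above the minimum at the reactant end of the path at B3LYP-D3(BJ)/def2-SVP in the gas phase. On the same geometries the second method yields a 15.2 kcal/mol barrier in electronic energy above the minimum at the reactant end of the path at ωB97M-V/def2-TZVP//B3LYP-D3(BJ)/def2-SVP in the gas phase. On the height, then: the blind forecast of 24.0 kcal/mol for the barrier in electronic energy above the minimum at the reactant end of the path at B3LYP-D3(BJ)/def2-SVP in the gas phase came out 17.6 kcal/mol too high.

Where on the stretch does that top lie? The calculation answers that the transition state lies at 55% of the stretch of the path in which the bonds change. The blind forecast that the transition state would be early does not hold: judged by how far the bond changes have come, the transition state is central.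

Which partner owns H9 once the top has been passed, and what remains of the ring bond? The place to look is beyond the saddle point: at 76% of the stretch of the path in which the bonds change the electronic energy at B3LYP-D3(BJ)/def2-SVP in the gas phase is 2.2 kcal/mol below the minimum at the reactant end of the path, with N1-H9 at 1.03 Å (bond order 0.76), O9-H9 at 1.55 Å (0.14), C2-N4 at 2.08 Å (0.20).

Does the hydrogen leave one atom and arrive at the other in separate moves? Two marks answer that: N1-H9 reaches half of its change at 60% of the stretch of the path in which the bonds change, and O9-H9 reaches half of its change at 60% of that stretch. Now the sequence. The blind forecast that O9-H9 would change before N1-H9 along the path does not hold: along the path N1-H9 and O9-H9 change together.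

What of the ring bond? For it the calculation says only that C2-N4 reaches half of its change at 47% of the stretch of the path in which the bonds change.

One question is left, the number of stages. The blind forecast that the path would run in two stages does not hold: along the path the bonds change in one stage.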